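Student: In the step `CC(=O)O/[C:7]([C:2](C)=[O:1])=[C:9](\C)[CH3:4]>>CC(=O)O/[C:7](=[C:2](\C)[OH:1])[C:9](C)=[CH2:4]`, what has to happen to the atoms, and what does the calculation make of the two sides?

Tutor: The bond H4-O1 has to be made and the bond H4-C4 has to be broken. The step drawn here, read from left to right, is a [1,5] sigmatropic shift of hydrogen from a methyl group, cis to the carbonyl group, to the oxygen of an enone or enal, giving a dienol. On the left stands an enone: O1 is the carbonyl oxygen on C2, C9-C7 is the carbon-carbon double bond, and C4 is a methyl carbon on C9 that holds H4 among its three hydrogens. On the right stands a dienol, an isomer of the reactant: O1 is now a hydroxyl oxygen bearing the former H4, and C4 is a methylene end. Neither side carries a formal charge. The chain between C4 and O1 runs through C9, C7 and C2, and each bond along it changes as drawn. C4-C9 rises to a double bond, and C9-C7 drops to a single bond. C7-C2 rises to a double bond, and C2-O1 drops to a single bond. C7 bears the oxygen of the acetate ester, C2 carries a methyl group, and C9 carries a second methyl group, the one that keeps its three hydrogens.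

Everything here is at B3LYP-D3(BJ)/def2-SVP in the gas phase, the geometries and harmonic frequencies too; throughout this class one molecule becomes another; both reaction energies are taken between the reactant and the product, each at its lowest located minimum, the reactant side's energy being taken off the product side's. This step's reaction energy is 13.5 kcal/mol in electronic energy and 14.2 kcal/mol with zero-point energy: a correction of +0.7 kcal/mol. Every vibration keeps some energy even at absolute zero, its zero-point energy; as many molecules leave as entered, and what changes is how stiff the vibrations are. Over all 14,077 computed steps in which one molecule becomes another, whatever their class, none larger than 26 non-hydrogen atoms, the correction has a median of 0.0 kcal/mol, and four in five lie between -0.9 kcal/mol and +1.8 kcal/mol; for any such step of a class not counted here the electronic reaction energy stands as the estimate; margin 1.8 kcal/mol. Counting this class alone, 153 steps give a median correction of +0.8 kcal/mol, four in five between +0.5 kcal/mol and +1.0 kcal/mol; the step told here stands inside that range. Knowing the class sharpens the estimate: add 0.8 kcal/mol to the electronic reaction energy of a further step to reach the one with zero-point energy, margin 0.3 kcal/mol (how far that range reaches from its median); it is the correction's spread that the margin measures: how accurate the reaction energy is at this level is another matter. This step by the coarser rule: 13.5 kcal/mol unchanged, against 14.2 kcal/mol from the calculation, a gap of 0.7 kcal/mol, inside that rule's margin of 1.8 kcal/mol. Worked with the class's median, 13.5 kcal/mol plus 0.8 kcal/mol comes to 14.3 kcal/mol, 0.1 kcal/mol from the computed 14.2 kcal/mol, inside the class's margin of 0.3 kcal/mol; here the class's rule comes nearer.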